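Two bonds concern you in this step, `COC[S-:9].Cc1ccc([S:2][S:4]C)cc1>>COC[S:9][S:4]C.Cc1ccc([S-:2])cc1`: S9-S4 forms and S4-S2 breaks. The step drawn here, read from left to right, is a thiol-disulfide exchange, in which a thiolate attacks one sulfur of a disulfide and the other sulfur leaves as a thiolate. This calculation treats one thiolate anion and one disulfide in a continuum model of the solvent, with no explicit solvent molecule and with no thiol or added base. Partner A is `COC[S-:9]`, which bears S9, and partner B is `C[S:4][S:2]c1ccc(C)cc1`, which bears S2 and S4.

Look at the atoms around those bonds. S9 carries the formal negative charge and is joined to a methylene carbon, which also bears a methoxy group. S4 carries a methyl group. S2 is joined to a benzene ring, and that ring has a methyl group para to S2.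

What do you want to know? How long are S9-S4 and S4-S2 at the saddle point? How far has each bond come there? Where does the negative charge go on the way? How high is the barrier, and where does the step end?

Begin with the bond that has to go. The starting structure has S4-S2 measuring 2.11 Å at the reactant end of the path. What links the two ends of the path? A saddle point with a single imaginary frequency of 141i cm-1, whose optimised geometry has S9-S4 at 2.63 Å and S4-S2 at 2.41 Å at the transition state. Look at the other end of the path, and you find S9-S4 measuring 2.09 Å at the product end of the path.

How far has each bond come? By bond order is meant the Wiberg bond order in the IAO basis, by charge the IAO charge, at B3LYP-D3(BJ)/ma-def2-SVP (with p functions on hydrogen). Back at the saddle point, the structure has S9-S4 with a bond order of 0.40 at the transition state and S4-S2 with a bond order of 0.56. On a scale from reactant to product, S9-S4 has covered 39% of the way to its product bond order, and S4-S2 has covered 42% of the way to its product bond order. Where does that place the structure on the path? On average the two forming and breaking bonds stand at 41% of their change in bond order, and the saddle point is central. How evenly do the two bonds move? The calculation reports a synchronicity of 0.97 at the transition state.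

Now the electrons. Which partner gives them? Partner A has given up 0.42 e of charge at the transition state, and partner B has taken up 0.42 e of charge at the transition state. Where do they go? Take each sulfur in turn. S9 goes from a charge of -0.88 e on S9 at the reactant end of the path to a charge of -0.51 e on S9 at the transition state. S4 has a charge of 0.00 e on S4 at the reactant end of the path and then a charge of -0.01 e on S4 at the transition state. S2 has a charge of 0.01 e on S2 at the reactant end of the path and then a charge of -0.28 e on S2 at the transition state.

How high is the climb, then? Unless something else is named, an energy here is an enthalpy at ωB97M-V/def2-TZVP on geometries from B3LYP-D3(BJ)/ma-def2-SVP (with p functions on hydrogen) in a conductor-like polarizable continuum model of water and a barrier is counted from the complex of the two partners; the geometries were optimised in that medium too. For this step the calculation gives a barrier of 10.0 kcal/mol at ωB97M-V/def2-TZVP//B3LYP-D3(BJ)/ma-def2-SVP (with p functions on hydrogen) in a conductor-like polarizable continuum model of water, in enthalpy, above the complex of the two partners. What part does the continuum play? The barrier, counted from the complex of the two partners, rises by 16.2 kcal/mol on the way from the gas phase into a conductor-like polarizable continuum model of water, at B3LYP-D3(BJ)/ma-def2-SVP (with p functions on hydrogen), both on the geometries optimised in a conductor-like polarizable continuum model of water, in electronic energy. And where does the step end? It ends with a reaction energy of -6.1 kcal/mol at ωB97M-V/def2-TZVP//B3LYP-D3(BJ)/ma-def2-SVP (with p functions on hydrogen) in a conductor-like polarizable continuum model of water, in enthalpy, between the minima at the two ends of the path.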